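Which groups sit on the reacting atoms of `c1csc([C:2]#[CH:1])c1.Cl[B:3](Cl)[Cl:6]>>Cl[B:3](Cl)/[C:2](c1cccs1)=[CH:1]\[Cl:6]`? On the left, C2 and C1 are the two ends of a carbon-carbon triple bond. A thiophene ring, five atoms with one sulfur among them, sits on C2, joined through the ring carbon next to the sulfur. C1 is the terminal carbon of the alkyne and bears one hydrogen. The second molecule is boron trichloride, whose boron B3 carries three chlorines, Cl6 among them.

The step drawn here, read from left to right, is a haloboration of an alkyne, boron and the halogen adding to one side over four centres.

How many molecules stand on each side? There are two on the left, the alkyne and boron trichloride, and one on the right, an alkene that bears both boron and chlorine.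

Which bonds are new on the right, and which are gone? C2-B3 forms, joining the boron to the carbon that bears the ring. C1-Cl6 forms, placing a chlorine on the terminal carbon. B3-Cl6 breaks, leaving B3 with two chlorines. C2-C1 is a triple bond on the left and a double bond on the right.

How do the groups stand across that double bond? As drawn, B3 and Cl6 are cis to each other, and the thiophene ring is cis to the hydrogen on C1.

Energies, geometries and harmonic frequencies alike come from B3LYP-D3(BJ)/def2-SVP, gas phase; in this class two molecules become one; both reaction energies are taken between the separate, relaxed molecules of the two sides, the reactant side's energy being taken off the product side's. This step's reaction energy is -18.8 kcal/mol in electronic energy and -16.4 kcal/mol with zero-point energy: a correction of +2.4 kcal/mol. Zero-point energy is what vibrations hold even at absolute zero; where two molecules join, part of their translation and rotation turns into new vibrations, which add to the product side's zero-point energy. Class aside, over 22,029 computed steps in which two molecules become one, none larger than 28 non-hydrogen atoms, the corrections have their median at +4.5 kcal/mol; +3.4 kcal/mol to +5.6 kcal/mol holds four in five; for a similar step of a class not counted here: add 4.5 kcal/mol to its electronic reaction energy; margin 1.1 kcal/mol. That count is mostly of cycloadditions, though, and a whole class of any kind can lie outside its margin. In this class by itself 62 steps are counted: a median correction of +2.7 kcal/mol, with four in five from +2.4 kcal/mol to +3.1 kcal/mol; this step's own correction lies at the lower end of that range. With the class known, add 2.7 kcal/mol to a further step's electronic reaction energy to get the one with zero-point energy, with a margin of 0.4 kcal/mol, that range's farthest reach from its median; both margins are on the correction between the two kinds of energy, neither on the level's own error. The coarser rule, worked on this step, gives -14.3 kcal/mol where the calculation has -16.4 kcal/mol: 2.1 kcal/mol apart, outside the coarser rule's margin of 1.1 kcal/mol. The class's rule, worked likewise: -18.8 kcal/mol plus 2.7 kcal/mol gives -16.1 kcal/mol, 0.3 kcal/mol from the computed -16.4 kcal/mol, inside the class's margin of 0.4 kcal/mol; on this step the class's rule is the closer of the two.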